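`O=[N+:3]([O-])[CH2:5][CH:7](O)[OH:8]`

Four bonds are at stake. C7-N3 forms and C5-O8 forms, while C7-O8 breaks and C5-N3 breaks. The reaction is `O=[N+:3]([O-])[CH2:5][CH:7](O)[OH:8]>>O=[N+:3]([O-])[C@@H:7](O)[CH2:5][OH:8]`.

What does this mean in the drawn structures? In the reactant `O=[N+:3]([O-])[CH2:5][CH:7](O)[OH:8]` the nitro group sits on the methylene carbon C5, and the neighbouring carbon C7 carries two hydroxyl groups, one of them with the oxygen O8. In the product `O=[N+:3]([O-])[C@@H:7](O)[CH2:5][OH:8]` the two substituents have changed places: the nitrogen N3 is now bonded to C7, and O8 is bonded to C5. The second hydroxyl group stays on C7 throughout, and C5 and C7 remain bonded to each other. The four reacting atoms N3, C5, C7 and O8 form a ring of four atoms at the transition state.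

Several things are open. Do the two groups cross over in one go, or does the path pause somewhere? Which of the four bonds is the one that trails? Where on the path does the top lie, and how high is it?

Two conventions are needed for what comes next. For the energies, the level is B3LYP-D3(BJ)/def2-SVP in the gas phase and the energies are given in electronic energy, unless something else is named; a barrier is counted from the minimum at the reactant end of the path. For the bonds, the bond orders are of Wiberg's kind, in the IAO basis.

Is there a resting place on the way? The calculation finds that along the path the bonds change in one stage.

Now the walk begins from the reactant end. The thing to look at on the way up is how the nitro group stands with respect to its old carbon and its new one, and the same for the hydroxyl oxygen. In the computed path, 24% into the stretch of the path in which the bonds change, the electronic energy at B3LYP-D3(BJ)/def2-SVP in the gas phase stands at 62.4 kcal/mol above the minimum at the reactant end of the path; C7-N3 is 2.59 Å long (bond order 0.01), C5-O8 is 1.98 Å long (0.21), C7-O8 is 1.78 Å long (0.64), C5-N3 is 2.01 Å long (0.49).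

Where is the top? According to the path, the transition state lies at 39% of the stretch of the path in which the bonds change. Measured by the bonds themselves, judged by how far the bond changes have come, the transition state is central.

How high is it? The saddle point stands for a 77.0 kcal/mol barrier in electronic energy above the minimum at the reactant end of the path at B3LYP-D3(BJ)/def2-SVP in the gas phase. A single-point energy on the same geometries yields an 80.7 kcal/mol barrier in electronic energy above the minimum at the reactant end of the path at ωB97M-V/def2-TZVP//B3LYP-D3(BJ)/def2-SVP in the gas phase.

What of the sequence of the bonds? The nitrogen has one bond to give up and one to make, and the question is how these two relate. On this the calculation is clear: along the path C7-N3 lags behind C5-N3. The oxygen's new bond can be set against the nitrogen's new bond as well, and here along the path C7-N3 lags behind C5-O8. The bond that C7 gives up can be held against the one it receives, and along the path C7-O8 changes before C7-N3.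

What remains is the product end of the stretch. The bond to watch there is the one between C7 and the nitrogen, next to the finished link of O8 to C5 and the two old contacts. In the computed path, 99% into the stretch of the path in which the bonds change, the electronic energy at B3LYP-D3(BJ)/def2-SVP in the gas phase stands at 13.1 kcal/mol above the minimum at the reactant end of the path; C7-N3 is 1.76 Å long (bond order 0.65), C5-O8 is 1.41 Å long (0.99), C7-O8 is 2.45 Å long (0.04), C5-N3 is 2.57 Å long (0.00).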